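How close do the two ends of this open chain get at the transition state? The step as drawn is `CCC[C:7](=[CH2:9])[N-:4][N+:8]#[C:2]C>>CCC[C:7]1=[N:4][N:8]=[C:2](C)[CH2:9]1`. The step drawn here, read from left to right, is a 1,5-electrocyclisation of an N-vinyl nitrile imine.

Left side, atom by atom. C2 carries a methyl group and is triple-bonded to N8, which bears a formal plus charge. N8 is bonded to N4, which bears a formal minus charge. N4 sits on C7, and C7 carries a propyl group and is double-bonded to the methylene end, C9. On the right side, C2 and C9 are joined, and a ring of five atoms stands: C2, N8, N4, C7 and C9. The methyl and propyl groups stay outside that ring, and the formal charges are gone. One bond forms, C2-C9. No bond breaks. The others are rewritten: C7-C9 drops to a single bond, N4-C7 rises to a double bond, and C2-N8 is drawn double on the right. N4-N8 is drawn single on both sides.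

Open points: what is the distance between C2 and C9 at the transition state, how have the ring bonds changed by then, does charge move between the closing ends, and what does the climb cost?

Distance comes first. Along the path the calculation places C2-C9 at 2.40 Å at the transition state, and then C2-C9 at 1.50 Å at the product end of the path.

Charges are IAO charges and bond orders are Wiberg bond orders in the IAO basis, at B3LYP-D3(BJ)/def2-SVP. How far has the new bond come? C2-C9 stands at 27% of its change in bond order at the transition state, with a bond order of 0.33 for C2-C9. Where does this structure lie between the open chain and the ring? The transition state is early. Is there a stop on the way? The path runs in one stage.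

Now the rest of the ring. The optimised structure has a bond order of 1.33 for N4-C7 at the transition state and a bond order of 1.32 for N4-N8. The bonds next to the closing pair carry a bond order of 2.07 for C2-N8 and a bond order of 1.52 for C7-C9.

Does either closing end give up charge on the way? C2 has a charge of 0.00 e on C2 at the reactant end of the path and a charge of 0.07 e on C2 at the transition state. C9 has a charge of -0.39 e on C9 at the reactant end of the path and a charge of -0.39 e on C9 at the transition state.

Now the height of the climb. Energies are given in free energy (low modes after Grimme, 1 atm) at PBE0-D3(BJ)/def2-SVP//B3LYP-D3(BJ)/def2-SVP in the gas phase, unless something else is named, and a barrier is counted from the reactant at its lowest located minimum. The calculation arrives at a barrier in free energy (low modes after Grimme, 1 atm) above the reactant at its lowest located minimum at PBE0-D3(BJ)/def2-SVP//B3LYP-D3(BJ)/def2-SVP in the gas phase that comes to 17.8 kcal/mol. And where does the step end? The ring closure comes with a reaction energy in free energy (low modes after Grimme, 1 atm) between the separate, relaxed molecules of the two sides at PBE0-D3(BJ)/def2-SVP//B3LYP-D3(BJ)/def2-SVP in the gas phase that comes to -41.8 kcal/mol.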